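Bonds to be made and broken, named by atom label, come straight off the drawing: `CC(=O)Oc1cccc(-[n:1]2[n:3][c:9](C)[o:5][c:6]2=O)c1>>CC(=O)Oc1cccc([N-:1][N+:3]#[C:9]C)c1.O=[C:6]=[O:5]`. As drawn, from left to right, this step is a loss of carbon dioxide from a 1,3,4-oxadiazol-2(3H)-one to a nitrile imine. Two bonds break, C9-O5 and N1-C6, and none forms. Both belong to the five-membered ring of the reactant, whose atoms run N1, N3, C9, O5, C6 and back to N1. C6 is the carbonyl carbon of that ring: it carries an exocyclic oxygen with no label, and it is bonded to O5 and N1. C9 carries a methyl group and stands between N3 and O5, with a double bond to N3 in the drawn ring. N1 carries the aryl group, a benzene ring with an acetate ester, joined through its oxygen, at the position meta to N1. On the product side, the C6-O5 bond rises to a double bond, and O5, C6 and the unlabelled oxygen make up the carbon dioxide molecule. The C9-N3 bond rises to a triple bond. In the nitrile imine, C9 is bonded to N3 and the methyl group, and N1 is bonded to N3 and the aryl group. N3 bears a formal positive charge and N1 a formal negative charge, and these two cancel over the molecule. One level serves throughout, B3LYP-D3(BJ)/def2-SVP, and the energies are electronic; every structure stays as optimised in the gas phase; a solvent model changes the energy alone; every barrier is taken from the reactant at its lowest located minimum. From a conductor-like polarizable continuum model of acetonitrile to the SMD (solvation model based on density) continuum model of acetonitrile this step's barrier goes from 49.6 kcal/mol to 49.8 kcal/mol: the change of model shifts the barrier by +0.2 kcal/mol. Among the steps counted for the class, 111 in all, the shift of the barrier has +0.5 kcal/mol as its median and +0.2 kcal/mol to +0.8 kcal/mol as the span of eight in ten; this step, itself counted, lies at the lower edge of that span. Should a further step of the class come up, the barrier in the SMD model of acetonitrile is estimated as the one in the conductor-like model of acetonitrile plus 0.5 kcal/mol, in most cases within 0.3 kcal/mol, the span's greatest distance from the median; the margin takes up the spread of the shift: how near a continuum model comes to a real solvent is another matter; at 0.3 kcal/mol the margin is over half of the median's 0.5 kcal/mol: the rule says which way the barrier shifts rather than how far. Taking this step as the case, 49.6 kcal/mol plus 0.5 kcal/mol is 50.1 kcal/mol; computed in the SMD model of acetonitrile, the barrier is 49.8 kcal/mol, so that 0.3 kcal/mol lies between the two, inside the margin; the barrier in the conductor-like model of acetonitrile, left as it is, lies 0.2 kcal/mol from the value computed in the SMD model of acetonitrile: nearer than the rule's estimate.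

How often such an estimate holds was counted on some computed cases of the class; for further cases it may hold less often.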